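What stands on the atoms that react, before anything is claimed about them? The reaction as drawn for channel 1 is `N[O:9][CH3:5].C/[CH:1]=[CH:3]\N>>C[CH:1]([C@@H:3](N)[O:9]N)[CH3:5]`. In `N[O:9][CH3:5]` the oxygen O9 is bonded to an amino group and to the methyl carbon C5. In `C/[CH:1]=[CH:3]\N` the two alkene carbons are unlike: C1 bears a methyl group and C3 bears an amino group. Those two groups are what the drawing offers.

What exactly is the fork? In each channel C5-O9 breaks and C3-C1 drops to a single bond. The channels part over where C5 and O9 are bonded in the product. In channel 1 C5-C1 forms and O9-C3 forms, which gives `C[CH:1]([CH3:5])[C@@H:3](N)[O:9]N`, with the amino group and the oxygen on one carbon. In channel 2 C5-C3 forms and O9-C1 forms, which gives `[CH3:5][CH:3](N)[CH:1](C)[O:9]N`, with the new methyl group on C3 beside its amino group. In each channel the reacting atoms form a ring of four atoms at the transition state.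

What did a reading of the drawings alone suggest? The forecaster reasoned that the amino group would feed its lone pair into the double bond. It reasoned that C1 would then be the electron-rich end and that C3 could carry positive charge. The forecaster expected that in channel 1 both new bonds would suit that polarisation. The forecaster thought that channel 2 would invert these roles and that the mismatch would add to the barrier. The forecaster judged that channel 1 would have the lower barrier by a definite gap.

How high are the two barriers? Unless something else is named, an energy here is an electronic energy at B3LYP-D3/TZVP in the gas phase, and a barrier is counted from the separate reactants, each as the data set optimised it on its own. The energies are the RGD1 data set's own, at B3LYP-D3/TZVP; the set assigned each saddle point to its reaction with a trained classifier and reports no path followed from any of them at a DFT level; bond orders and charges are ours, at B3LYP-D3(BJ)/def2-SVP on the data set's geometries. The blind forecast that channel 1 would have the lower barrier holds: the barrier in electronic energy at B3LYP-D3/TZVP in the gas phase (above the separate reactants, each as the data set optimised it on its own) on channel 1, 62.0 kcal/mol, is lower than that on channel 2, 69.6 kcal/mol. The blind forecast of 9.0 kcal/mol for the gap by which channel 1 would lie below the other, both barriers taken in electronic energy at B3LYP-D3/TZVP in the gas phase (above the separate reactants, each as the data set optimised it on its own), came out 1.4 kcal/mol too large, which counts as a hit.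

What does a difference between two barriers allow one to say? The barrier in electronic energy at B3LYP-D3/TZVP in the gas phase (above the separate reactants, each as the data set optimised it on its own) of channel 2 lies 7.6 kcal/mol above that of channel 1. No winner is named among these channels: the data set holds further channels from this reactant that are not told here.

A barrier is one number per channel, and the two sides of each reaction need asking about as well. The reaction energy in electronic energy at B3LYP-D3/TZVP in the gas phase (between the molecules of the two sides, each as the data set optimised it on its own) on channel 2, -21.7 kcal/mol, is higher than that on channel 1, -25.3 kcal/mol.

That leaves the saddle points themselves, and any statement on them needs its terms defined. Bond orders are Wiberg bond orders in the IAO basis and charges are IAO charges, at B3LYP-D3(BJ)/def2-SVP on the data set's geometries. In channel 1, what has become of the three bonds drawn as forming or breaking? C5-C1 stands at 44% of its change in bond order at the transition state of channel 1, O9-C3 stands at 32% of its change in bond order, and C5-O9 stands at 57% of its change in bond order. C5-O9 is further along than O9-C3 at the transition state of channel 1.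

The same question goes to channel 2. C5-C3 stands at 39% of its change in bond order at the transition state of channel 2, O9-C1 stands at 47% of its change in bond order, and C5-O9 stands at 61% of its change in bond order. C5-O9 is further along than C5-C3 at the transition state of channel 2.

Is the breaking bond itself the place where the two channels part? The share of its change in bond order that C5-O9 has made at the transition state of channel 1, 57%, and that at the transition state of channel 2, 61%, are about the same. And where does each saddle point stand as a whole? The transition state is central in both channels.

What remains to compare is the charge on the two atoms that part company. On the methyl carbon: the charge on C5 at the transition state of channel 1, -0.33 e, is more positive than that at the transition state of channel 2, -0.36 e. On the oxygen: the charge on O9 at the transition state of channel 1, -0.41 e, is more negative than that at the transition state of channel 2, -0.36 e.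

Does the charge on O9 at the transition state go along with the barrier here?

In this pair the lower barrier in electronic energy at B3LYP-D3/TZVP in the gas phase goes with the more negative charge on O9 at the transition state.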